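I read the drawing before anything else: `[CH2:7]=[N+:4]=[N-:8].CC[C:6](C(C)(C)C)=[S:2]>>CC[C@:6]1(C(C)(C)C)[N:8]=[N:4][CH2:7][S:2]1`.

C6 carries an ethyl group and a tert-butyl group, and it has no hydrogen. S2 is joined to C6 by a double bond and to nothing else. C7 is a methylene end with two hydrogens, bound to N4. N4 has a formal positive charge. N8 is the end nitrogen and has a formal negative charge.

Now I commit to the bonds. C7-S2 forms. N8-C6 forms. C7-N4 drops to a single bond. S2-C6 drops to a single bond. Two bonds form, and the product has a ring of five atoms: C6, N8, N4, C7 and S2. C6 ends up with four different groups on it: ethyl, tert-butyl, N8 and S2.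

The step drawn here, read from left to right, is a 1,3-dipolar cycloaddition of a diazo compound to a thiocarbonyl group.

The geometries come from B3LYP-D3(BJ)/def2-SVP. The saddle point and the minima on both sides were optimised there, and at the saddle point the reacting atoms form a ring of five atoms. The other levels are single points on those structures.

Two questions stay open for me. How high is the barrier to this ring, and how far does that number differ from level to level? And what happens to the reaction energy from level to level?

I fix my convention now: the setting, unless another is named: electronic energy, B3LYP-D3(BJ)/def2-SVP, the gas phase, with a barrier measured from the separated molecules.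

I begin with the shifts. B3LYP/6-31G(d) carries the functional name of the geometry's level, and I take it up front.

Going from B3LYP-D3(BJ)/def2-SVP to B3LYP/6-31G(d)//B3LYP-D3(BJ)/def2-SVP, in electronic energy in the gas phase, raises the barrier, counted from the separated molecules, by 7.6 kcal/mol (this shift includes the effect of dropping the dispersion correction).

Next I take M06-2X/def2-TZVP, with another functional and another basis set.

Going from B3LYP-D3(BJ)/def2-SVP to M06-2X/def2-TZVP//B3LYP-D3(BJ)/def2-SVP, in electronic energy in the gas phase, raises the barrier, counted from the separated molecules, by 4.3 kcal/mol.

Then I take PBE0-D3(BJ)/def2-TZVP, with a third functional and the basis set of the level before it.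

Going from B3LYP-D3(BJ)/def2-SVP to PBE0-D3(BJ)/def2-TZVP//B3LYP-D3(BJ)/def2-SVP, in electronic energy in the gas phase, raises the barrier, counted from the separated molecules, by 1.4 kcal/mol.

Now I want the barriers themselves, in the same order. The calculation gives a 2.2 kcal/mol barrier at B3LYP-D3(BJ)/def2-SVP in the gas phase, in electronic energy, above the separated molecules. Next comes a 9.8 kcal/mol barrier at B3LYP/6-31G(d)//B3LYP-D3(BJ)/def2-SVP in the gas phase, in electronic energy, above the separated molecules. Then I write down a 6.5 kcal/mol barrier at M06-2X/def2-TZVP//B3LYP-D3(BJ)/def2-SVP in the gas phase, in electronic energy, above the separated molecules. The last single point delivers a 3.6 kcal/mol barrier at PBE0-D3(BJ)/def2-TZVP//B3LYP-D3(BJ)/def2-SVP in the gas phase, in electronic energy, above the separated molecules.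

That leaves the second question, and I keep the same order for it.

For the closed ring I start from a -31.9 kcal/mol reaction energy at B3LYP-D3(BJ)/def2-SVP in the gas phase, in electronic energy, between the separate, relaxed molecules of the two sides. Next stands a -26.6 kcal/mol reaction energy at B3LYP/6-31G(d)//B3LYP-D3(BJ)/def2-SVP in the gas phase, in electronic energy, between the separate, relaxed molecules of the two sides. Then comes a -33.5 kcal/mol reaction energy at M06-2X/def2-TZVP//B3LYP-D3(BJ)/def2-SVP in the gas phase, in electronic energy, between the separate, relaxed molecules of the two sides. I finish with a -37.2 kcal/mol reaction energy at PBE0-D3(BJ)/def2-TZVP//B3LYP-D3(BJ)/def2-SVP in the gas phase, in electronic energy, between the separate, relaxed molecules of the two sides.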